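The bonds to be broken and made in this step can be read from the labelled reaction `O=C[C:9]1=[C:2](Cl)[C@H:3]2CC[C@@H:5]1[C:1]2=[O:8]>>O=C[C:9]1=[CH:5]CC[CH:3]=[C:2]1Cl.[C-:1]#[O+:8]`. As drawn, from left to right, this step is a cheletropic loss of carbon monoxide from a cyclic ketone to a diene. Two bonds break, C3-C1 and C5-C1, and both belong to the carbonyl carbon C1; no pair of atoms that stands apart in the reactant becomes bonded. The reactant `O=C[C:9]1=[C:2](Cl)[C@H:3]2CC[C@@H:5]1[C:1]2=[O:8]` is a bicyclic ketone with three bridges between the bridgehead carbons C3 and C5, each of which carries one hydrogen. One bridge is the single carbonyl carbon C1, double-bonded to O8. Another consists of two methylene groups. The third is the pair C2 and C9, joined by a drawn double bond. C2 bears a chlorine atom and is bonded to C3; C9 bears a formyl group and is bonded to C5. The six carbons other than C1 and the formyl carbon make up a six-membered ring. C1 spans this ring across C3 and C5, so it closes two five-membered rings, one through C2 and C9 and one through the methylene groups. In the diene `O=C[C:9]1=[CH:5]CC[CH:3]=[C:2]1Cl` the six-membered ring remains, with chlorine on C2 and the formyl group on C9: C3-C2 rises to a double bond, C9-C5 rises to a double bond, and C2-C9 drops to a single bond. The departing fragment is carbon monoxide `[C-:1]#[O+:8]`, in which C1-O8 is drawn as a triple bond, with a formal negative charge on C1 and a formal positive charge on O8. Both barriers are electronic energies in the gas phase, counted from the reactant at its lowest located minimum, on geometries from B3LYP-D3(BJ)/def2-SVP. From B3LYP/def2-SVP to B3LYP-D3(BJ)/def2-SVP this step's barrier goes from 34.5 kcal/mol to 33.9 kcal/mol: by -0.6 kcal/mol. Of its class 378 steps are computed alike: for them that move has a median of -1.1 kcal/mol, and eight of ten lie between -1.8 kcal/mol and -0.6 kcal/mol: this step lies at the upper edge of that span. The barrier at B3LYP/def2-SVP with the class's median added came within 0.7 kcal/mol of the barrier at B3LYP-D3(BJ)/def2-SVP in eight of ten or more of these steps: allow for as much on a next step of the class. This step's own sum, 33.4 kcal/mol, misses its barrier at B3LYP-D3(BJ)/def2-SVP by 0.5 kcal/mol: within the allowance.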